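What do the drawn structures alone tell us? To name the two molecules: partner A is `C[C:4]#[N+:8][O-:5]`, which bears C4, O5 and N8, and partner B is `[CH2:2]=[C:1](Cl)C(=O)OC`, which bears C1 and C2. In `C[C:4]#[N+:8][O-:5]` the atoms C4, N8 and O5 stand in a row; C4 bears a methyl group, N8 is drawn with a positive formal charge and O5 with a negative one. In `COC(=O)[C:1](Cl)=[CH2:2]` the carbon C2 is a plain methylene end, while C1 bears both a chlorine atom and the methyl ester group. The product `COC(=O)[C@@:1]1(Cl)[O:5][N:8]=[C:4](C)[CH2:2]1` contains a ring of five atoms. To reach it, C4-C2 forms and O5-C1 forms. The triple bond C4-N8 drops to a double bond, and the double bond C2-C1 drops to a single bond.

Which of the two new bonds would be further along at the saddle point? The forecaster reasoned that the ester and the chlorine leave the alkene short of electrons, so that the main flow of electrons should run from the three-atom partner into the alkene. It expected the carbon-carbon bond to be the more developed one. The forecaster argued that closure from oxygen to carbon should come as the later part of such additions, and that the two substituents on C1 should hold that bond back further. For the height of the climb, the forecaster thought that the two substituents should make this alkene somewhat easier to attack than a simple one.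

What has to be known next is the geometry. The optimised saddle point, whose reacting atoms form a ring of five atoms, shows 2.11 Å for C4-C2 and 2.46 Å for O5-C1 at the transition state. On the carbon-carbon distance: the forecast of 2.20 Å for C4-C2 is 0.09 Å longer than the calculated value and counts as a hit. The forecast of 2.45 Å for O5-C1 is 0.01 Å shorter than the calculated value and counts as a hit.

Do lengths alone say how far a bond has come? Bond orders are the sharper tool, and a convention is needed for them: charges are IAO charges and bond orders are Wiberg bond orders in the IAO basis, at B3LYP-D3(BJ)/def2-SVP. By that measure, the bond order of O5-C1 at the transition state, 0.16, is smaller than that of C4-C2, 0.34. As to which bond is further along, the blind forecast that C4-C2 would be further along than O5-C1 at the transition state holds: at the transition state, O5-C1 is less advanced than C4-C2. Followed over the whole course, along the path C4-C2 changes before O5-C1, and the path has a single stage.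

How high is the saddle point? A convention comes before any energy: energies are given in electronic energy at ωB97X-D/def2-TZVP//B3LYP-D3(BJ)/def2-SVP in the gas phase, unless something else is named, and a barrier is counted from the separated molecules. The calculation finds a barrier in electronic energy above the separated molecules at ωB97X-D/def2-TZVP//B3LYP-D3(BJ)/def2-SVP in the gas phase that comes to 13.3 kcal/mol. Set against this number, the blind forecast of 12.0 kcal/mol for the barrier in electronic energy above the separated molecules at ωB97X-D/def2-TZVP//B3LYP-D3(BJ)/def2-SVP in the gas phase lies 1.3 kcal/mol under the calculated value and counts as a hit.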